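Let us take the bonds one by one, with the step written out in front of us: `O=[c:5]1[o:3][n:1][c:6](-[c:8]2ccc(C3OCCO3)s2)[o:9]1>>O=[C:5]=[O:3].c1c[c:8]([N:1]=[C:6]=[O:9])sc1C1OCCO1`. C8-N1 forms. C8-C6 breaks, N1-O3 breaks and C5-O9 breaks. That makes one new bond and three lost ones, and each of the four touches the five-membered ring of C5, O3, N1, C6 and O9. The sulfur ring travels with C8, whose attachment moves from C6 to N1. C6-O9 rises to a double bond. O3-C5 rises to a double bond. Look at where the atoms end up: O3 and C5, with the oxygen that C5 already carries, leave as `O=C=O`, and N1, C6 and O9 end up in `O=C=Nc1ccc(C2OCCO2)s1`. The other ring, the one with two oxygens on the sulfur ring, has no bond that changes.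

As drawn, from left to right, this step is a loss of carbon dioxide from a dioxazolone to an isocyanate (the Lossen type).

So what is open on our board? How high is the saddle point that carries these changes? From which minimum do we count it? And what becomes of the number when we keep the structures and change the way we evaluate the energy?

To talk about height, we need a convention: energies are given in electronic energy at ωB97M-V/def2-TZVP//B3LYP-D3(BJ)/def2-SVP in the gas phase and a barrier is counted from the reactant at its lowest located minimum, unless something else is named. The calculation places the saddle point at a barrier of 43.8 kcal/mol above the reactant at its lowest located minimum, in electronic energy at ωB97M-V/def2-TZVP//B3LYP-D3(BJ)/def2-SVP in the gas phase.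

Now the starting point. We have one molecule on the left, and the path has its own end on that side. Starting from there, the climb comes out as a barrier of 43.4 kcal/mol above the minimum at the reactant end of the path, in electronic energy at ωB97M-V/def2-TZVP//B3LYP-D3(BJ)/def2-SVP in the gas phase.

Next we leave every structure where it stands and vary the energy evaluation alone. Keeping the structures of the saddle point and of the minima on both sides as B3LYP-D3(BJ)/def2-SVP gave them, the barrier in electronic energy above the reactant at its lowest located minimum in the gas phase is 40.4 kcal/mol at B3LYP-D3(BJ)/def2-SVP, 40.0 kcal/mol at B3LYP/6-31G(d), 50.7 kcal/mol at M06-2X/6-31G(d), 47.6 kcal/mol at ωB97X-D/def2-SVP and 43.8 kcal/mol at ωB97M-V/def2-TZVP.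

Let us set each of these against the level that made the geometries. To begin with, going from B3LYP-D3(BJ)/def2-SVP to B3LYP/6-31G(d)//B3LYP-D3(BJ)/def2-SVP, in electronic energy in the gas phase, moves the barrier, counted from the reactant at its lowest located minimum, by 0.4 kcal/mol: the two values count as about the same. Next, going from B3LYP-D3(BJ)/def2-SVP to M06-2X/6-31G(d)//B3LYP-D3(BJ)/def2-SVP, in electronic energy in the gas phase, raises the barrier, counted from the reactant at its lowest located minimum, by 10.3 kcal/mol. Last, going from B3LYP-D3(BJ)/def2-SVP to ωB97X-D/def2-SVP//B3LYP-D3(BJ)/def2-SVP, in electronic energy in the gas phase, raises the barrier, counted from the reactant at its lowest located minimum, by 7.2 kcal/mol.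

Where does the step lead? The step closes on a reaction energy of -38.1 kcal/mol between the minima at the two ends of the path, in electronic energy at ωB97M-V/def2-TZVP//B3LYP-D3(BJ)/def2-SVP in the gas phase. We also record a reaction energy of -42.9 kcal/mol between the minima at the two ends of the path, in electronic energy at B3LYP-D3(BJ)/def2-SVP in the gas phase.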